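Same atoms and same bonds on both sides of the step: start and end are drawn alike, and all that changes is which group on the nitrogen faces the carbonyl oxygen. Here is the pair: `c1ccc(nc1)NC(=O)NC(c1c[c:3]([NH:5][C:4]([C@H:2](C)Br)=[O:1])[cH:7]cc1)=O`, case A, and `c1c2CN(C)CCn2nc1Nc1c(=O)[nH]nc(-c2ccc([c:10]([NH:13][C:12](=[O:11])[c:9]3sc4c(c3)cccc4)c2F)F)c1`, case B. In each the step is a rotation around the carbon-nitrogen bond of an N-aryl amide. I'm working through both with one set of numbers. Behind both geometries and energies stands OrbMol v2, a neural network potential.

Start at the moving part, where the two drawings share their basic layout. Each amide nitrogen holds one hydrogen, H5 in case A and H13 in case B, plus one ring carbon, C3 and C10, and each carbonyl carbon holds its oxygen, O1 and O11. The differences sit at both ends of the axis. In case A, C4 carries C2, an open-chain carbon bearing bromine and a methyl group, while in case B, C12 carries C9, the carbon beside sulfur in a benzothiophene. The ring on nitrogen differs too: both ring neighbours of C3 bear hydrogen, while both ring neighbours of C10 bear fluorine.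

Case A first. Before the turn C3 of case A stands on the side of O1, and after the turn H5 does. C4-N5 of case A reads 1.44 Å in the transition structure, against 1.35 Å before the turn and 1.37 Å after the turn. The torsion O1-C4-N5-H5 of case A goes from about 180° before the turn to 66° at the transition state and to about 10° after the turn. At the saddle point both groups on N5 of case A lean toward O1, one on each face of the carbonyl plane. Before the turn the angle sum at N5 of case A is 360°, at the saddle point about 340°, after the turn 357°. A turn about C2-C4 of case A comes with the motion, and the group joined through N5-C3 of case A turns as well. Values are gas-phase electronic energy, counted from the starting minimum. The path crosses a saddle point 16.4 kcal/mol above the start for case A. One starting conformer of each molecule was followed. Counted from the start, the final form of case A is 3.7 kcal/mol higher, which leaves a return barrier of case A of 12.7 kcal/mol.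

Now case B, in the same reading order, atom by atom. Before the turn C10 of case B stands on the side of O11, and after the turn H13 does. C12-N13 of case B is 1.38 Å before the turn, 1.45 Å at the saddle and 1.38 Å after the turn. C10-N13 of case B turns as well on the way, and a turn about C12-C9 of case B comes with the motion. The second path has to clear an 11.1 kcal/mol barrier for case B. The end of case B lies 1.9 kcal/mol above the start.

The barrier of case A is 5.3 kcal/mol higher than that of case B. Read that gap with the whole drawings in view. These molecules differ in more than the groups beside the axis. Next note for the margin. One transition state was computed per molecule, and more may exist. One last line, on where the energies come from. The potential approximates ωB97M-V in def2-TZVPD.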